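How high is the barrier for this step? We start from the drawing.

`CSc1ccc(-c2ccccn2)c2c1[C:5](=[O:1])CC(C)(C)C2.[IrH+:7]<-1<-2<-3<-4<-5(<-[c-]6(C)[c]5(C)[c]2(C)[c]3([c]64C)C)[N:4](S(=O)(=O)c2ccc(cc2)C)CC[NH2:3]1>>CSc1ccc(-c2ccccn2)c2c1[C@@H:5]([OH:1])CC(C)(C)C2.[Ir+:7]<-1<-2<-3<-45([N:4](CC[NH:3]5)S(c5ccc(cc5)C)(=O)=O)<-[c]5([c]4(C)[c]1([c-]3(C)[c]52C)C)C`

The step is the reduction of a carbonyl group by an iridium hydride and the amine bound beside it. We read C5 as a carbonyl carbon carrying O1, inside a six-membered ring fused to a benzene ring. That benzene ring holds a methylthio group on the carbon beside the ring junction and a pyridyl ring further round, while one carbon of the saturated ring carries two methyl groups. The neural network potential OrbMol v2 gave the energies and geometries. Arrows in the drawing mark atoms through which ligands lend electrons to the metal, and arrows from neighbouring carbons stand together for one side-on hold. At the start Ir7 bears pentamethylcyclopentadienyl and a tosylated ethylenediamine. We find H7 on Ir7, H3 on N3 and the sulfonyl group on N4. The charges drawn on the metal and on its ring cancel, and the complex is neutral. At the start and at the end the two drawn molecules form one complex. By the drawing, C5-H7 and O1-H3 form while Ir7-H7 and N3-H3 break. In the arrangement computed, the aromatic ring on C5 points away from the ring ligand of Ir7.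

The forecaster had the structures, the type of step, the method and a remark on the start, but no number. The forecaster pictured H7 passing from the metal to C5 while H3 moved from N3 to O1 through a six-membered cycle, and it took the start to be an encounter complex with O1 held by the N3-H3 bond, which suggested a modest barrier from a bound minimum. It judged that the ring ligand, a strong donor, made the hydride reasonably nucleophilic, although the iridium-hydrogen bond was strong. It reasoned that the sulfonyl group on N4 made H3 more acidic and stabilised the developing amido product, with hydride transfer leading and the proton following late in one concerted, asynchronous event. The methylthio group, it thought, hindered the carbonyl and donated electrons into the ring, making C5 less electrophilic, while the arene gained no attractive contact with the methyl groups of the ring ligand and the two ring methyl groups added bulk, which placed the barrier a little above that of a simple aryl ketone. For the energy change, it weighed the reduced carbon-oxygen double bond, the lost aryl conjugation and the cost of the unsaturated amido metal against a strong hydrogen bond from the new O1-H3 to nitrogen, and it settled on a step nearly thermoneutral, slightly downhill. At the saddle point it pictured a C5-H7 distance still long and an Ir7-H7 bond only modestly stretched.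

Now we turn to the calculated points and take the bonds in turn. The hydride still bridges metal and carbon at the transition state, nearer to carbon, while the proton is on the move. Ir7-H7 is 1.60 Å before the step and 2.00 Å in the transition structure, and N3-H3 moves from 1.02 Å before the step to 1.18 Å in the transition structure. C5-H7 moves from 1.25 Å at the saddle point to 1.10 Å after the step, and after the step O1-H3 stands at 0.97 Å. The saddle-point length of O1-H3 is left out, as the method fixes it less well. We follow the carbonyl group next. At the saddle point O1-C5 is 1.33 Å; it is 1.22 Å before the step and 1.41 Å after the step. We track both nitrogen atoms on the metal as well. Ir7-N3 moves from 2.14 Å through 2.09 Å at the saddle to 1.92 Å, and Ir7-N4 moves from 2.12 Å through 2.09 Å at the saddle to 2.07 Å. The cycle on the board runs through Ir7, H7, C5, O1, H3 and N3. At the saddle point the angle Ir7-H7-C5 comes to 136°, and the angle N3-H3-O1 measures 160° at the saddle point. Now the forecast goes beside these lengths. For C5-H7 at the saddle point the forecast came to 1.50 Å, 0.25 Å too long. On Ir7-H7 in the transition state the forecaster gave 1.74 Å, which is 0.26 Å too short.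

We total the energies last. OrbMol v2 was fitted to ωB97M-V/def2-TZVPD, and a small network trained at that level on similar steps corrected its electronic energies. Zero-point energy is not part of the electronic energies, and a hydrogen moves in this step. The scale is gas-phase electronic energy, from the first minimum. The step climbs over a barrier of 35.7 kcal/mol. A single arrangement and conformer of the partners was followed, and a lower one is not ruled out. Counted from the start, the final form is 15.4 kcal/mol higher. We also write down a return barrier of 20.3 kcal/mol. The energies get the same check. The guess of 11.0 kcal/mol for the barrier proved 24.7 kcal/mol too low. On the end minus the start the forecaster said -1.0 kcal/mol, which is 16.4 kcal/mol too low.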